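On seeing the structures, the forecaster thought of a hydrogen shift within one molecule. Put the two drawings side by side yourself. The reactant is `C/[CH:3]=[CH:2]/[CH:7]=O` and the product is `C[CH2:3][CH:2]=[C:7]=O`. In the reactant H7 is bonded to C7, the carbon that also carries the oxygen. In the product the former H7 is bonded to C3, the carbon that carries the methyl group. So C7-H7 breaks and C3-H7 forms. What sits between the two carbons? Only C2, so the reacting atoms C3, C2, C7 and H7 form a ring of four atoms at the transition state.

How did the reasoning go from there? The forecaster reasoned that the orbitals would be poorly suited to a hydrogen handed over an allylic unit on one side. It reasoned that a ring this small would lack the stabilisation open to a shift in a wider ring. The forecaster pictured both partial bonds to H7 as stretched and weak, and it concluded that the barrier should be very high. The methyl group and the oxygen were expected to help only slightly. The forecaster judged the product to be the less stable side, and it inferred that C3-H7 should be the tighter of the two contacts. As for the look of the saddle point, the forecaster guessed a central one.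

Bond orders (Wiberg, IAO basis) and IAO charges are ours, at B3LYP-D3(BJ)/def2-SVP on the geometries of the RGD1 data set. The saddle point and the energies are that set's own: electronic energies at B3LYP-D3/TZVP in the gas phase, each side as the set optimised it. The set assigned the saddle point to this reaction with a trained classifier, and it reports no path followed from it at a DFT level.

Now look at the geometry of the saddle point, one contact at a time. For the new contact the optimised structure has C3-H7 measuring 1.58 Å at the transition state. The forecast of 1.42 Å for C3-H7 is 0.16 Å shorter than the calculated value. And the old contact? There you find C7-H7 measuring 1.39 Å. On this second distance, the forecast of 1.48 Å for C7-H7 is 0.09 Å longer than the calculated value and counts as a hit. The guess that C3-H7 would be the tighter of the two contacts does not hold, as it is the longer one.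

How much bonding do these distances carry? The analysis assigns a bond order of 0.39 for C3-H7 and a bond order of 0.47 for C7-H7. The carbon frame shows a bond order of 1.47 for C7-C2 and a bond order of 1.26 for C2-C3. Expressed as shares, C3-H7 has made 41% of its change in bond order, and C7-H7 has made 48% of its change in bond order. The two forming and breaking bonds have made 44% of their change in bond order on average. That brings you to the character of the saddle point: the blind forecast that the transition state would be central holds: this is a central transition state.

The energies remain. How do the two sides stand to each other? The calculation gives a reaction energy that comes to 3.8 kcal/mol. For the way back it has a reverse barrier of 67.7 kcal/mol above the product. And how high is the forward climb? You get a barrier above the reactant that comes to 71.5 kcal/mol. Regarding that height, the blind forecast of 78.0 kcal/mol for the barrier lies 6.5 kcal/mol over the calculated value.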